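What changes in this step, atom by atom, and what sits at the reacting atoms?

Take the step as drawn: `C[C:9]1=[CH:7][C:6](=O)[C@:5]1(C)c1ccncc1>>C/[C:9]([CH:7]=[C:6]=O)=[C:5](/C)c1ccncc1`. As drawn, from left to right, this step is an electrocyclic ring opening of a cyclobutenone to a vinylketene.

C5 bears a methyl group and a pyridine ring, joined through the ring carbon para to its nitrogen, and it is a stereocentre in the reactant. C9 bears a methyl group, C7 bears one hydrogen, and C6 is the carbonyl carbon. On the left, these atoms make a ring of four carbons: C5 is bonded to C6 and to C9, and the ring's double bond joins C7 and C9. On the right stands an open chain. C6 is the central carbon of the ketene unit, with one double bond to oxygen and one to C7, and C7 is joined to C9. C5 is no longer a stereocentre, and as drawn, the two methyl groups are trans across the double bond between C9 and C5. The C6-C5 bond breaks, and this opens the ring. C6-C7 rises to a double bond. C9-C5 rises to a double bond. C7-C9 drops to a single bond.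

All energies are electronic energies in the gas phase; by reaction energy is meant the difference between the minima at the two ends of the path; only the level of the energy changes: the geometries are those of B3LYP-D3(BJ)/def2-SVP. At M06-2X/def2-TZVP this step's reaction energy is -0.8 kcal/mol; at ωB97M-V/def2-TZVP it is 2.2 kcal/mol; that is a shift of +3.0 kcal/mol; the reaction energy's sign turns between the two levels. For this class (127 counted steps), the shift has its median at +2.6 kcal/mol; +2.1 kcal/mol to +3.4 kcal/mol holds eight of ten; this step is among those counted and lies inside that span. For a further step in this class, add 2.6 kcal/mol to the value at M06-2X/def2-TZVP, and the result estimates its reaction energy at ωB97M-V/def2-TZVP, give or take 0.8 kcal/mol (how far the span above reaches from its median); it is the shift's spread that the margin measures: how near either level comes to the true value is another matter. This step by the rule: -0.8 kcal/mol plus 2.6 kcal/mol comes to 1.8 kcal/mol; at ωB97M-V/def2-TZVP the calculation gives 2.2 kcal/mol, 0.4 kcal/mol away, inside the margin.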